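A: The drawn reaction is `c1(-c2cc3[c:8](cc2)[C@H:1](Oc2cccc(c2)[C@@H](CC(=O)O)C2CC2)CO3)c(ccc(OC)c1)F.c12c(C([N:9](C2=O)[O:4])=O)cccc1>>c1cc(cc(c1)[C@H](C1CC1)CC(=O)O)O[C:1]1[c:8]2ccc(cc2OC1)-c1c(ccc(c1)OC)F.C1(=O)c2ccccc2C([N:9]1[OH:4])=O`. The substrate carries H1 on C1, and C1 is also bonded to C8 of the fused arene and to an aryloxy oxygen. The phthalimide oxyl has its unpaired electron on O4, and O4 is bonded to N9. Read left to right, the step is a hydrogen atom transfer to the phthalimide N-oxyl radical.

B: What could be worked out from those drawings alone?

A: The forecaster had the structures, the changing bonds, the method and the questions, but no number. The forecaster reasoned that C1-H1 would be a weakened bond. It reasoned that the radical at C1 would spread into the fused arene through C8. It thought the aryloxy oxygen would add further stabilisation. The forecaster argued that the ring would hold the bond to H1 close to perpendicular to the arene plane, with good overlap and no need for twisting. It reasoned that the two carbonyl groups would make the new oxygen-hydrogen bond fairly strong.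

B: Would that leave any barrier at all?

A: The forecaster thought a real intrinsic barrier would remain, with some repulsion in a transfer between two heavy atoms. It expected a slightly positive free energy correction on top of the electronic barrier.

B: And the transition state?

A: The forecaster reasoned that the step would release energy, and that this would make the transition state slightly early. It expected H1 to sit a little nearer C1 than in a thermoneutral transfer. It derived one length for C1-H1 and one for H1-O4 from that picture.

B: How high does the calculation put the barrier?

A: Behind both energies and geometries stands a neural network potential, OrbMol v2. The potential imitates ωB97M-V with def2-TZVPD. The electronic energies were corrected by a small network trained on related steps at the potential's target DFT level. The zero is the partners' complex, with gas-phase free energy (298 K, 1 atm, low modes treated after Grimme). In the calculation, the transfer of H1 to O4 has a barrier that comes to 21.5 kcal/mol. The blind forecast of 12.0 kcal/mol for the barrier was 9.5 kcal/mol too low. A single conformer and arrangement of the partners was followed, and a lower one is not ruled out.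

B: What of C8-C1 and N9-O4, the bonds beside the reacting atoms?

A: The optimised structures have C8-C1 at 1.51 Å at the path's reactant end, C8-C1 measuring 1.48 Å in the transition structure and C8-C1 measuring 1.39 Å at the path's product end. For the bond on the imide side, they have an N9-O4 length of 1.25 Å in the path's first minimum, N9-O4 measuring 1.33 Å in the transition structure and N9-O4 measuring 1.37 Å at the path's product end.

B: And the bond that H1 leaves?

A: The computed structures have C1-H1 measuring 1.09 Å at the reactant end and C1-H1 measuring 1.31 Å in the transition state. The guess of 1.28 Å for C1-H1 was 0.03 Å too short.

B: Now the new bond to H1.

A: The calculation yields an H1-O4 length of 0.97 Å in the path's last minimum and H1-O4 measuring 1.26 Å at the transition state. The forecast of 1.26 Å for H1-O4 turned out right to the printed digit. A hydrogen bond that is not drawn joins a hydroxyl hydrogen that stays on its atom to a carbonyl oxygen (two bonds from N9) at all three points. Thermal terms stem from the potential without the correction.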